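`Cl[C:7]([CH:4]=[CH2:1])=[CH2:9].CC(C)C(=O)[CH:8]=[CH2:2]`

Six atoms, C1, C4, C7, C9, C8 and C2, make up the ring in which the bonds change in `Cl[C:7]([CH:4]=[CH2:1])=[CH2:9].CC(C)C(=O)[CH:8]=[CH2:2]>>CC(C)C(=O)[C@H:8]1[CH2:9][C:7](Cl)=[CH:4][CH2:1][CH2:2]1`. The step drawn here, read from left to right, is a Diels-Alder reaction. C7 carries the chlorine, and C8 carries the carbonyl group with its isopropyl substituent. The new bonds are C1-C2 and C9-C8, and they close a six-membered carbocycle in the product. C1-C4 drops to a single bond, as do C7-C9 and C2-C8, while C4-C7 rises to a double bond. The optimised transition state is exo and s-cis, with the oxygen of the carbonyl group on C8 on the same side of its bond to C8 as the double bond C2-C8.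

How high does this saddle point stand above the two starting molecules, and what becomes of that height as one kind of energy gives way to the next? Unless the sentence names something else, read every energy as electronic energy at ωB97M-V/def2-TZVP on geometries from B3LYP-D3(BJ)/def2-SVP in the gas phase and every barrier as measured from the separated molecules. The calculation places the step at a barrier of 15.9 kcal/mol above the separated molecules, in electronic energy at ωB97M-V/def2-TZVP//B3LYP-D3(BJ)/def2-SVP in the gas phase.

What does the vibrational energy of the zero point add to this figure? The step carries a barrier of 17.8 kcal/mol above the separated molecules, in electronic energy with zero-point energy at ωB97M-V/def2-TZVP//B3LYP-D3(BJ)/def2-SVP in the gas phase.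

Thermal terms come next. The enthalpy of activation is the enthalpy of the saddle point minus that of the separated molecules, with zero-point energy and thermal energy included. For this cycloaddition it appears as a barrier of 17.1 kcal/mol above the separated molecules, in enthalpy at ωB97M-V/def2-TZVP//B3LYP-D3(BJ)/def2-SVP in the gas phase. At B3LYP-D3(BJ)/def2-SVP in the gas phase, enthalpy in place of electronic energy raises the barrier, counted from the separated molecules, by 1.2 kcal/mol.

How does the picture look in free energy? The harmonic treatment of all modes gives a barrier of 30.4 kcal/mol above the separated molecules, in free energy (harmonic, 1 atm) at ωB97M-V/def2-TZVP//B3LYP-D3(BJ)/def2-SVP in the gas phase. The low modes can also be handled after Grimme, and this treatment gives a barrier of 31.5 kcal/mol above the separated molecules, in free energy (low modes after Grimme, 1 atm) at ωB97M-V/def2-TZVP//B3LYP-D3(BJ)/def2-SVP in the gas phase. At B3LYP-D3(BJ)/def2-SVP in the gas phase, free energy (low modes after Grimme, 1 atm) in place of electronic energy raises the barrier, counted from the separated molecules, by 15.6 kcal/mol.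

The remaining choice is the standard state, a reference defined by concentration in the next two values. The harmonic free energy then comes out as a barrier of 28.5 kcal/mol above the separated molecules, in free energy (harmonic, 1 M) at ωB97M-V/def2-TZVP//B3LYP-D3(BJ)/def2-SVP in the gas phase, and the free energy with low modes after Grimme as a barrier of 29.6 kcal/mol above the separated molecules, in free energy (low modes after Grimme, 1 M) at ωB97M-V/def2-TZVP//B3LYP-D3(BJ)/def2-SVP in the gas phase.

Where does the step lead once the ring has closed? The path has a reaction energy that comes to -44.4 kcal/mol between the minima at the two ends of the path, in electronic energy at ωB97M-V/def2-TZVP//B3LYP-D3(BJ)/def2-SVP in the gas phase. The geometry method gives a reaction energy that comes to -42.8 kcal/mol between the minima at the two ends of the path, in electronic energy at B3LYP-D3(BJ)/def2-SVP in the gas phase.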